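Which number do I quote when someone asks me for "the barrier" of this step?

Let us start from the drawing: `[CH:1]#[N+:3][S-:9].C[N:6]=[CH2:2]>>C[N:6]1[CH:1]=[N:3][S:9][CH2:2]1`. C1 carries one hydrogen and a triple bond to N3. N3 bears the positive formal charge and is bonded to S9, which bears the negative one. In the other partner, N6 carries a methyl group and a double bond to the methylene end, C2. C1-N6 forms and S9-C2 forms, C1-N3 drops to a double bond, and N6-C2 drops to a single bond. The product, `CN1C=NSC1`, contains a five-membered ring.

As drawn, from left to right, this step is a 1,3-dipolar cycloaddition of a nitrile sulfide to an imine.

Three questions are open. How high is the saddle point on this path? How does that figure change with the kind of energy? From which starting point is it counted?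

We need one convention to begin with: what follows is electronic energy at ωB97M-V/def2-TZVP on geometries from B3LYP-D3(BJ)/def2-SVP in the gas phase wherever nothing else is named, with each barrier counted from the separated molecules. On that convention, the step has a 4.0 kcal/mol barrier in electronic energy above the separated molecules at ωB97M-V/def2-TZVP//B3LYP-D3(BJ)/def2-SVP in the gas phase.

Now we go through the kinds of energy one at a time. Zero-point energy comes next, and with it the step has a 5.7 kcal/mol barrier in electronic energy with zero-point energy above the separated molecules at ωB97M-V/def2-TZVP//B3LYP-D3(BJ)/def2-SVP in the gas phase.

The enthalpy of activation is the enthalpy difference between the transition state and its starting point, which is the heat taken up in reaching the saddle point at constant pressure. For this step the calculation finds a 4.8 kcal/mol barrier in enthalpy above the separated molecules at ωB97M-V/def2-TZVP//B3LYP-D3(BJ)/def2-SVP in the gas phase. Seen as a shift, going from electronic energy to enthalpy at B3LYP-D3(BJ)/def2-SVP in the gas phase moves the barrier, counted from the separated molecules, by 0.8 kcal/mol, which counts as about the same.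

Free energy is the next kind, and the harmonic treatment gives a 15.5 kcal/mol barrier in free energy (harmonic, 1 atm) above the separated molecules at ωB97M-V/def2-TZVP//B3LYP-D3(BJ)/def2-SVP in the gas phase. With the low modes handled after Grimme, the step has a 15.9 kcal/mol barrier in free energy (low modes after Grimme, 1 atm) above the separated molecules at ωB97M-V/def2-TZVP//B3LYP-D3(BJ)/def2-SVP in the gas phase. The standard state is the last thing to change. The harmonic treatment then gives a 13.6 kcal/mol barrier in free energy (harmonic, 1 M) above the separated molecules at ωB97M-V/def2-TZVP//B3LYP-D3(BJ)/def2-SVP in the gas phase, and the Grimme treatment gives a 14.1 kcal/mol barrier in free energy (low modes after Grimme, 1 M) above the separated molecules at ωB97M-V/def2-TZVP//B3LYP-D3(BJ)/def2-SVP in the gas phase.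

So far, every count has begun at the separated molecules. The same saddle point can be counted from a second starting point as well. From there, the step has an 8.9 kcal/mol barrier in electronic energy above the complex of the two partners at ωB97M-V/def2-TZVP//B3LYP-D3(BJ)/def2-SVP in the gas phase. The free-energy count from that point is a 12.3 kcal/mol barrier in free energy (harmonic, 1 atm) above the complex of the two partners at ωB97M-V/def2-TZVP//B3LYP-D3(BJ)/def2-SVP in the gas phase.

How far apart do the two starting points lie? Counted from the complex of the two partners the barrier in electronic energy at B3LYP-D3(BJ)/def2-SVP in the gas phase is 5.7 kcal/mol higher than counted from the separated molecules. The depth of the complex is no sharp number here: in a double-zeta basis close partners borrow each other's basis functions, and that lowers both the complex and the transition state by a few kcal/mol against the separated molecules.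

Where does the step lead? The step has a reaction energy in electronic energy between the minima at the two ends of the path at ωB97M-V/def2-TZVP//B3LYP-D3(BJ)/def2-SVP in the gas phase that comes to -46.6 kcal/mol. The step also has a reaction energy in electronic energy between the minima at the two ends of the path at B3LYP-D3(BJ)/def2-SVP in the gas phase that comes to -40.7 kcal/mol.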